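`C[C:4](=O)[C@@:7]1(C)[CH:2]=[CH:5][C:3](C)=[CH:1]1`

Which ring carbon takes the acetyl group when it leaves C7, C1 or C2? I start from the drawing. The molecule `C[C:4](=O)[C@@:7]1(C)[CH:2]=[CH:5][C:3](C)=[CH:1]1` has a five-membered ring. C7 carries a methyl group and the acetyl group, bound through its carbonyl carbon C4. The ring holds two double bonds, C2-C5 and C3-C1. C3 carries a second methyl group. C7 has two ring neighbours, C1 and C2, and each one is a possible landing site. That gives me two paths.

I write out the move to C2: `C[C:4](=O)[C@@:7]1(C)[CH:2]=[CH:5][C:3](C)=[CH:1]1>>C[C:4](=O)[C@@H:2]1[C:7](C)=[CH:1][C:3](C)=[CH:5]1`. C4-C2 forms and C4-C7 breaks. C7-C1 rises to a double bond. C5-C3 rises to a double bond. C2-C5 drops to a single bond. C3-C1 drops to a single bond. C2 has no bond to C3. I call this the shift to the remote carbon.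

Now the move to C1: `C[C:4](=O)[C@:7]1(C)[CH:2]=[CH:5][C:3](C)=[CH:1]1>>C[C:4](=O)[C@@H:1]1[C:7](C)=[CH:2][CH:5]=[C:3]1C`. The reactant is drawn here as the mirror image of the one above, but either enantiomer can take either path. C4-C1 forms and C4-C7 breaks. C7-C2 rises to a double bond. C3-C5 rises to a double bond. C1-C3 drops to a single bond. C5-C2 drops to a single bond. C1 stands next to C3 and its methyl group. I call this the shift towards the group.

Four questions are open. Where does each transition state stand? How high is each barrier? What sets the two saddle points apart? What do the two product sides come to?

I take the position of the saddle points. Charges are IAO charges and bond orders are Wiberg bond orders in the IAO basis, at B3LYP-D3(BJ)/def2-SVP. In the calculation, the transition state is central in both paths.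

Next I need energies. Energies are given in electronic energy at ωB97M-V/def2-TZVP//B3LYP-D3(BJ)/def2-SVP in the gas phase, unless something else is named, and a barrier is counted from the reactant at its lowest located minimum. Now the two heights. The barrier in electronic energy above the reactant at its lowest located minimum at ωB97M-V/def2-TZVP//B3LYP-D3(BJ)/def2-SVP in the gas phase on the shift to the remote carbon path, 30.2 kcal/mol, and that on the shift towards the group path, 30.0 kcal/mol, are about the same. I put the pair side by side. The barrier in electronic energy above the reactant at its lowest located minimum at ωB97M-V/def2-TZVP//B3LYP-D3(BJ)/def2-SVP in the gas phase of the shift towards the group path and that of the shift to the remote carbon path lie 0.2 kcal/mol apart, which counts as about the same. That settles my verdict. The shift towards the group path and the shift to the remote carbon path lie too close to name a winner.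

What separates the two saddle points? I begin with their overall character. The two paths are about the same in the mean share of their change in bond order that the two forming and breaking bonds have made, the charge on C4, the charge on C7 and the synchronicity, all at the transition state.

I turn to the remote shift alone. Has C4-C7 moved further than C4-C2, or the reverse? At the transition state of the shift to the remote carbon path, C4-C7 is further along than C4-C2.

Now the carbon that receives C4 on each path. The computed saddle points carry -0.16 e on C2 at the transition state of the shift to the remote carbon path, and -0.18 e on C1 at the transition state of the shift towards the group path.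

I move on to the two product sides. The reaction energy in electronic energy between the separate, relaxed molecules of the two sides at ωB97M-V/def2-TZVP//B3LYP-D3(BJ)/def2-SVP in the gas phase on the shift to the remote carbon path, -0.7 kcal/mol, is higher than that on the shift towards the group path, -2.1 kcal/mol.

One pair of barriers remains. The barrier in electronic energy above the reactant at its lowest located minimum at B3LYP-D3(BJ)/def2-SVP in the gas phase on the shift to the remote carbon path, 27.2 kcal/mol, and that on the shift towards the group path, 26.7 kcal/mol, are about the same.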